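Start with what sits on the ring of `N#CC[C@@H:6]1[CH:1]=[CH:2][CH2:4][O:7][C:9]1=O`. C6 carries the cyanomethyl group, and its ring neighbours are the alkene carbon C1 and the carbonyl carbon C9. C9 holds the carbonyl oxygen and is joined to the ring oxygen O7. O7 is joined to the methylene carbon C4, and C4 is bonded to the other alkene carbon, C2. So the ring has six atoms: C6, C1, C2, C4, O7 and C9. Two ring bonds break in this step, C6-C9 and C4-O7. C9 leaves with O7 and the carbonyl oxygen as carbon dioxide. O7-C9 rises to a double bond. C6-C1 rises to a double bond, C2-C4 rises to a double bond, and C1-C2 drops to a single bond. What stays behind is the diene `[CH2:4]=[CH:2]/[CH:1]=[CH:6]/CC#N`, with the cyanomethyl group still on C6.

From these drawings a forecaster would expect one cyclic shift of electrons around the ring, passing through a single transition state with no intermediate, so a path in one stage. The forecaster judged that the transition state would be early. It reasoned that a conjugated diene and carbon dioxide would release a lot of energy and would pull the transition state toward the reactant side. It argued that the cyanomethyl group could help carry the character developing at C6. The forecaster assumed that the bond to the ring oxygen would lag. It concluded that C6-C9 would change before C4-O7. The forecaster reasoned that loss of carbon dioxide from such a ring would need considerable heating, and it inferred its barrier from that.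

Now to the path. A chemist planning this step wants to know three things: where the top of the path lies, how high it is, and which ring bond moves ahead. Energies are given in electronic energy at B3LYP-D3(BJ)/def2-SVP in the gas phase, unless something else is named, and a barrier is counted from the minimum at the reactant end of the path. By bond order is meant the Wiberg bond order in the IAO basis, by charge the IAO charge. The two ring bonds that break are the ones to watch, by length and by bond order. In the calculation, at 2% of the stretch of the path in which the bonds change the electronic energy at B3LYP-D3(BJ)/def2-SVP in the gas phase is 9.8 kcal/mol above the minimum at the reactant end of the path, with C6-C9 at 1.54 Å (bond order 0.92), C4-O7 at 1.61 Å (0.85).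

Next comes the top of the path. Where does it lie? The transition state comes at 51% of the stretch of the path in which the bonds change. The climb to that point comes out as a barrier of 38.8 kcal/mol in electronic energy above the minimum at the reactant end of the path at B3LYP-D3(BJ)/def2-SVP in the gas phase. Alongside it stands a barrier of 44.2 kcal/mol in electronic energy above the minimum at the reactant end of the path at ωB97M-V/def2-TZVP//B3LYP-D3(BJ)/def2-SVP in the gas phase. The blind forecast of 32.0 kcal/mol for the barrier in electronic energy above the minimum at the reactant end of the path at B3LYP-D3(BJ)/def2-SVP in the gas phase lies 6.8 kcal/mol under the calculated value. On where the saddle point sits, the blind forecast that the transition state would be early does not hold: judged by how far the bond changes have come, the transition state is central.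

Which of the two ring bonds changes sooner? C4-O7 is further along than C6-C9 at the transition state. C4-O7 reaches half of its change at 40% of the stretch of the path in which the bonds change, and C6-C9 reaches half of its change at 57% of that stretch. As to the sequence, the blind forecast that C6-C9 would change before C4-O7 along the path does not hold: along the path C4-O7 changes before C6-C9. For the overall course of the path, the forecast that the path would run in one stage holds: along the path the bonds change in one stage.

What remains of the two ring bonds close to the product end of the stretch? At 95% of the stretch of the path in which the bonds change the electronic energy at B3LYP-D3(BJ)/def2-SVP in the gas phase is 19.1 kcal/mol above the minimum at the reactant end of the path, with C6-C9 at 2.33 Å (bond order 0.09), C4-O7 at 2.46 Å (0.03).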